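`C[C:4](=O)[C@@:8](N)(O)/[N:2]=[NH+:6]\[NH-:1]`

Notes to self, acyl shift step. Bonds to be made and broken: N1-C4 forms and C8-C4 breaks. The whole step is `C[C:4](=O)[C@@:8](N)(O)/[N:2]=[NH+:6]\[NH-:1]>>C[C:4](=O)[NH:1][NH:6]/[N:2]=[C:8](\N)O`.

Reading the reactant `C[C:4](=O)[C@@:8](N)(O)/[N:2]=[NH+:6]\[NH-:1]`: C4 is the acetyl carbon, bonded to a methyl group, to its carbonyl oxygen and to C8. C8 also carries an amino group, a hydroxyl group and N2. From N2 the chain runs on to N6, drawn with a positive formal charge, and ends at N1, drawn with a negative one. In the product `C[C:4](=O)[NH:1][NH:6]/[N:2]=[C:8](\N)O` the acetyl group sits on N1, both formal charges are gone, and C8 is drawn with a double bond to N2. So C8-N2 rises to a double bond, while N6-N2 drops to a single bond. At the saddle point the reacting atoms N1, C4, C8, N2 and N6 form a ring of five atoms.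

The saddle point and the minima on both sides of it were optimised at B3LYP-D3(BJ)/def2-SVP; every other level here is a single point on those structures.

Questions for later. How high is the barrier at the level of the geometries? What does each of the other levels give for it? By how much does each differ from the level of the geometries?

Convention for the energies: barriers are counted from the minimum at the reactant end of the path; unless something else is named they are given in electronic energy, in the gas phase, at B3LYP-D3(BJ)/def2-SVP.

Barriers, level by level: keeping the structures of the saddle point and of the minima on both sides as B3LYP-D3(BJ)/def2-SVP gave them, the barrier in electronic energy above the minimum at the reactant end of the path in the gas phase is 26.0 kcal/mol at B3LYP-D3(BJ)/def2-SVP, 26.6 kcal/mol at B3LYP/def2-SVP, 30.3 kcal/mol at M06-2X/def2-TZVP and 30.2 kcal/mol at ωB97M-V/def2-TZVP.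

Reaction energies next, in the same order of levels. The geometry's own level yields a reaction energy of -29.5 kcal/mol in electronic energy between the minima at the two ends of the path at B3LYP-D3(BJ)/def2-SVP in the gas phase. Next comes a reaction energy of -31.5 kcal/mol in electronic energy between the minima at the two ends of the path at B3LYP/def2-SVP//B3LYP-D3(BJ)/def2-SVP in the gas phase. Then there is a reaction energy of -31.0 kcal/mol in electronic energy between the minima at the two ends of the path at M06-2X/def2-TZVP//B3LYP-D3(BJ)/def2-SVP in the gas phase. The remaining level has a reaction energy of -30.5 kcal/mol in electronic energy between the minima at the two ends of the path at ωB97M-V/def2-TZVP//B3LYP-D3(BJ)/def2-SVP in the gas phase.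

Now the shifts in the barrier, one level per sentence. Set against B3LYP-D3(BJ)/def2-SVP, B3LYP/def2-SVP//B3LYP-D3(BJ)/def2-SVP moves the barrier, counted from the minimum at the reactant end of the path, by 0.6 kcal/mol, which counts as about the same, both in electronic energy in the gas phase. Set against B3LYP-D3(BJ)/def2-SVP, M06-2X/def2-TZVP//B3LYP-D3(BJ)/def2-SVP raises the barrier, counted from the minimum at the reactant end of the path, by 4.3 kcal/mol, both in electronic energy in the gas phase. Set against B3LYP-D3(BJ)/def2-SVP, ωB97M-V/def2-TZVP//B3LYP-D3(BJ)/def2-SVP raises the barrier, counted from the minimum at the reactant end of the path, by 4.2 kcal/mol, both in electronic energy in the gas phase.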